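`CC[N+:2]([B-:3](F)(F)[CH2:1][CH:9]=[CH2:4])=[C:5](C)C>>CC[N:2]([B:3](F)F)[C:5](C)(C)[CH2:4][CH:9]=[CH2:1]`

`C[N+:2]([B-:3](F)(F)[CH2:1][CH:9]=[CH2:4])=[C:5](C)C>>C[N:2]([B:3](F)F)[C:5](C)(C)[CH2:4][CH:9]=[CH2:1]`

As drawn, from left to right, either reaction is a transfer of the allyl group from boron to the imine carbon within the adduct of an allylborane with an imine, over a ring of six, giving an aminoborane.

Both reactions share one skeleton and one set of bond changes. In each reactant, B3 carries two fluorine atoms and the allyl chain, attached through C1, with the double bond between C9 and C4; B3 is also bonded to N2, and N2 is doubly bonded to C5, which bears two methyl groups. Boron has a formal negative charge and nitrogen a formal positive one. In both the ethyl member and the methyl member, C4-C5 forms and C1-B3 breaks, and the reacting atoms C1, B3, N2, C5, C4 and C9 make up a ring of six. In the same step, C4-C9 drops to a single bond, C9-C1 rises to a double bond, and N2-C5 drops to a single bond. The one group that is changed stands on N2: an ethyl group in the ethyl member, a methyl group in the methyl member. N2 keeps its partners B3 and C5, the atoms at which a bond is lost and a bond forms, respectively. Each product is a neutral aminoborane: N2 bears the changed group, the difluoroboryl group at B3, and C5, which now holds its two methyl groups and the allyl chain through C4, with C1 as the methylene end of the terminal double bond.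

A gap is called only where it is larger than 1.0 kcal/mol; the two barriers have the same kind of zero: the reactant at its lowest located minimum; the kind of energy and the medium stay the same throughout: electronic energy, in the gas phase; no structure is optimised anew for either level: the geometries are those of B3LYP-D3(BJ)/def2-SVP. At B3LYP/def2-SVP, the ethyl member has a barrier of 24.0 kcal/mol and the methyl member one of 21.3 kcal/mol; between the two lies a gap of 2.7 kcal/mol, the methyl member being the lower. The barriers at B3LYP-D3(BJ)/def2-SVP are 20.7 kcal/mol for the ethyl member and 18.4 kcal/mol for the methyl member; the gap is 2.3 kcal/mol, and the lower barrier is the methyl member's. The change from B3LYP/def2-SVP to B3LYP-D3(BJ)/def2-SVP moves the ethyl member's barrier by -3.3 kcal/mol and the methyl member's by -2.9 kcal/mol: the gap (the methyl member's barrier less the ethyl member's) goes from -2.7 kcal/mol to -2.3 kcal/mol and so moves by 0.4 kcal/mol. Taking the counted pairs of the class together, 101 pairs of 97 reactions, a single barrier moves by a median of 1.5 kcal/mol, the gap of a pair by a median of 0.3 kcal/mol, signs left aside; eight of ten gaps stay within 1.1 kcal/mol; 73 of the pairs have a gap that is called at B3LYP/def2-SVP: at B3LYP-D3(BJ)/def2-SVP the order is kept in 64 of these, turned round in none and too close to call in 9; the count takes in this pair too. When a further pair of the class is taken up, take the gap at B3LYP/def2-SVP as the estimate of the gap at B3LYP-D3(BJ)/def2-SVP, usually to within 1.1 kcal/mol; a single barrier is another matter: its median move, 1.5 kcal/mol, is at least twice the gap's, 0.3 kcal/mol; how true either level is lies outside these numbers. Worked on this pair: a move of 0.4 kcal/mol, within the allowance of 1.1 kcal/mol; the pair's order holds: the methyl member has the lower barrier at B3LYP/def2-SVP and at B3LYP-D3(BJ)/def2-SVP.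

How often such an estimate holds was counted on some computed cases of the class; for further cases it may hold less often.

Each member's transition state is a boat; the chair paths are not compared here.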